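Two bonds have to be made in `CC(=O)[C:5]#[N+:4][O-:6].C[Se][CH:1]=[CH2:9]>>C[Se][C@H:1]1[O:6][N:4]=[C:5](C(C)=O)[CH2:9]1`: C5-C9 and O6-C1. No bond is drawn as breaking outright, and every atom of both partners reappears in the product. The left-hand partner, `CC(=O)[C:5]#[N+:4][O-:6]`, brings a chain of three atoms: C5 is triple-bonded to N4, N4 is bonded to O6, and the structure is drawn with a positive formal charge on N4 and a negative one on O6. C5 also carries an acetyl group. The right-hand partner, `[CH2:9]=[CH:1][Se]C`, brings a unit of two atoms: C1 is double-bonded to the methylene end C9, and C1 carries the methylseleno group. A chain of three atoms and a unit of two atoms, joined at both ends, close a ring of five atoms, so this is a cycloaddition.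

Which end meets which can be read from the drawing: C5 binds the methylene end C9, and O6 binds C1, the carbon that carries selenium. In the product, `C[Se][C@@H:1]1[CH2:9][C:5](C(C)=O)=[N:4][O:6]1`, the ring runs from C1 through O6, N4, C5 and C9 and back to C1. The product is drawn with no formal charges. The acetyl group stays on C5, now a ring carbon, and the methylseleno group stays on C1, which bears four different groups and is drawn as a stereocentre. No hydrogen moves: C9 keeps its two and C1 its one. The acetyl carbonyl and the bonds to selenium take no part in the changes.

This is one reaction step, and at its saddle point C1, C9, C5, N4 and O6 form a ring of five atoms. How high is that saddle point?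

Each number in a solvent rests on single points at the gas-phase geometries, in electronic energy at B3LYP-D3(BJ)/def2-SVP, and is set against the gas phase; the barrier is counted from the complex of the two partners; up to 0.5 kcal/mol counts as about the same. For this cycloaddition the calculation gives a barrier of 10.1 kcal/mol in the gas phase. In acetonitrile the conductor-like model lowers the barrier by 0.2 kcal/mol and SMD lowers it by 0.3 kcal/mol: both count as about the same as in the gas phase. In toluene the conductor-like model lowers the barrier by 0.2 kcal/mol and SMD lowers it by 0.1 kcal/mol: both count as about the same as in the gas phase. Between the two solvents in the conductor-like model the barrier differs by 0.0 kcal/mol, which counts as about the same. The charges are IAO charges. The labelled atoms are the two vinyl carbons C1 and C9 and the three atoms C5, N4 and O6 of the chain, and at them C5-C9 and O6-C1 form, C9-C1 drops to a single bond and C5-N4 drops to a double bond. The labelled atoms bear 0.14 e less charge, whatever its sign, at the transition state than at the reactant end of the path. Of every 100 steps computed alike whose labelled atoms bear over 0.10 e less charge, signs aside, at the transition state, acetonitrile in the conductor-like model lowers the barrier in 31, leaves it about the same in 37 and raises it in 32: this step is one of the 37 with about the same barrier; in SMD acetonitrile leaves this step's barrier about the same.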